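`CCC(=O)[C:1]1=[CH:7][O:3][C:4]1(C)C>>CCC(=O)[C:1]([CH:7]=[O:3])=[C:4](C)C`

`C[C:4]1(C)[O:3][CH:7]=[C:1]1c1cccc(Cl)c1>>C[C:4](C)=[C:1](c1cccc(Cl)c1)[CH:7]=[O:3]`

One class holds both reactions shown: taken from left to right as drawn, either one is a four-electron ring opening of a 2H-oxete.

The single change between the two structures is the group on C1: the propanoyl member has a propanoyl group there, the 3-chlorophenyl member a 3-chlorophenyl ring. On the left-hand side of each reaction stands a four-membered ring of three carbons and one oxygen. Its atoms run O3, C7, C1, C4 and back to O3, with a double bond between C7 and C1 and two methyl groups on C4. On the right-hand side of each reaction the four-membered ring is gone and an open chain stands in its place, with C7 as an aldehyde carbon. The right-hand side has a double bond between O3 and C7 and a double bond between C1 and C4, and the left-hand side has neither. Gone from the left-hand side are the single bond O3-C4 and the double bond C7-C1; C7-C1 is drawn as a single bond on the right. On both sides the changed group is bonded directly to C1, an atom whose bonds change. In the propanoyl member the atom bonded to C1 is the group's carbonyl carbon. In the 3-chlorophenyl member it is a carbon of the benzene ring, and the chlorine stands further off, at the meta position of that ring.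

The reaction energies compared are electronic ones, from the single level B3LYP-D3(BJ)/def2-SVP; the structures of reactants and products were optimised once, in the gas phase, and both media use them; either member's reaction energy is a difference between the reactant and the product, each at its lowest located minimum: right-hand side less left-hand side; lower means more negative or less positive, and a lower member is named only where the two differ by more than 1.0 kcal/mol.

In the gas phase the propanoyl member shows a reaction energy of -16.0 kcal/mol, the 3-chlorophenyl member one of -18.8 kcal/mol; the two differ by 2.8 kcal/mol, with the 3-chlorophenyl member the lower.

For the reaction energy in a conductor-like polarizable continuum model of toluene the calculation returns -16.5 kcal/mol for the propanoyl member and -19.0 kcal/mol for the 3-chlorophenyl member; the two differ by 2.5 kcal/mol, with the 3-chlorophenyl member the lower.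

Run the 3-chlorophenyl member's reaction forwards and the propanoyl member's backwards, on paper: the energy of that exchange is the 3-chlorophenyl member's reaction energy less the propanoyl member's.

From the gas phase to the conductor-like model of toluene, -0.5 kcal/mol is the shift of the propanoyl member's reaction energy and -0.2 kcal/mol that of the 3-chlorophenyl member's: the difference goes from -2.8 kcal/mol to -2.5 kcal/mol, a change of 0.3 kcal/mol.

For this class the count runs over 368 pairs, which draw on 264 reactions: one reaction energy shifts by 0.5 kcal/mol and a pair's difference by 0.3 kcal/mol (median sizes); in eight pairs out of ten the difference changes by 0.6 kcal/mol at most; a lower member is named in the gas phase in 303 pairs; in the conductor-like model of toluene that member stays lower in 295, gives way in none, and the call is too close in 8; that count includes this pair.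

If the pair is a new one of this class, take the difference in the conductor-like model of toluene to be its value in the gas phase: within 0.6 kcal/mol of that value eight times out of ten; the ranking is kept in 295 of 303 ranked pairs; single reaction energies are shifted more, but less than twice as much: 0.5 kcal/mol against 0.3 kcal/mol in the median; whether the continuum model is right in itself, these counts do not say.

Held against that rule, this pair's difference changes by 0.3 kcal/mol, within the rule's 0.6 kcal/mol; and the 3-chlorophenyl member keeps the lower reaction energy from the gas phase to the conductor-like model of toluene.

How often such an estimate holds was counted on some computed cases of the class; for further cases it may hold less often.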